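The question asks which bonds change in the step `C[C:4](=[O:10])[C:6](c1ncco1)=[C:3]=[O:7].C1C[C:8](=[O:9])C1>>C[C:4]1=[C:6](c2ncco2)[C:3](=[O:7])[O:9][C:8]2(CCC2)[O:10]1` and how high its barrier is. C4 is the carbonyl carbon of an acetyl group: it carries a methyl group and is doubly bonded to O10. Its neighbour C6 carries an oxazole ring, attached through the ring carbon that stands between the ring oxygen and the ring nitrogen. C6 is also doubly bonded to C3, and C3 is doubly bonded to O7, so C6, C3 and O7 make up a ketene unit with the acetyl group on its C6 end. The second reactant, `[O:9]=[C:8]1CCC1`, is cyclobutanone: C8 is a member of a four-membered carbon ring and is doubly bonded to O9. Read along the first reactant, O10, C4, C6 and C3 make a chain of four atoms, with the acetyl oxygen at one end and the ketene carbon C3 at the other. The carbonyl of the second reactant offers two atoms, C8 and O9, to bridge those ends. The product `C[C:4]1=[C:6](c2ncco2)[C:3](=[O:7])[O:9][C:8]2(CCC2)[O:10]1` shows the bridge: O10 is bonded to C8 and O9 is bonded to C3, so C4, C6, C3, O9, C8 and O10 make a six-membered ring. Thus O10-C8 forms and C3-O9 forms: two new bonds, and no bond breaks. The double bonds shift round the ring: C4-C6 rises to a double bond, while O10-C4, C6-C3 and C8-O9 each drop to a single bond. C8 now bears both ring oxygens and is the spiro carbon shared with the four-membered ring. C3 bears O7 as a carbonyl oxygen in the product, C4 bears the methyl group, and C6 bears the oxazole ring.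

Each number in a solvent rests on single points at the gas-phase geometries, in electronic energy at B3LYP-D3(BJ)/def2-SVP, and is set against the gas phase; the barrier is counted from the complex of the two partners; up to 0.5 kcal/mol counts as about the same. For this step the calculation gives a barrier of 8.6 kcal/mol in the gas phase. For acetonitrile, the conductor-like model lowers the barrier by 0.1 kcal/mol; SMD lowers it by 0.7 kcal/mol: the first counts as about the same as in the gas phase. For toluene, the conductor-like model leaves the barrier unchanged to the tenth of a kcal/mol; SMD lowers it by 0.3 kcal/mol: both count as about the same as in the gas phase. Between the two solvents in the conductor-like model the barrier differs by 0.1 kcal/mol, which counts as about the same. The charges are IAO charges. The labelled atoms are, as drawn, C4 and O10 of the acetyl carbonyl, C6, C3 and O7 of the ketene unit, and C8 and O9 of the cyclobutanone carbonyl; at them O10-C8 and C3-O9 form, C4-C6 rises to a double bond, and O10-C4, C6-C3 and C8-O9 each drop to a single bond. At the transition state the labelled atoms bear about as much charge, signs aside, as at the reactant end of the path. Take 100 steps computed alike whose labelled atoms bear about as much charge, signs aside, at the transition state: acetonitrile in the conductor-like model lowers the barrier in 47 of them, leaves it about the same in 35 and raises it in 18; this step is among the 35 with about the same barrier; in SMD acetonitrile lowers this step's barrier.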